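Let us put the four-membered lactone on the board and begin where the forecaster began. The forecaster thought of a ring that splits across two opposite bonds into two unsaturated fragments. The starting structure is `O=[C:4]1[O:7][CH2:8][C@@:6]12CO2`. We read the ring off it: C4 carries the carbonyl oxygen and is bonded to O7, O7 to the methylene carbon C8, C8 to C6, and C6 back to C4. C6 is also the spiro atom, shared with a three-membered ring of carbon, carbon and oxygen. In the step on the board, `O=[C:4]1[O:7][CH2:8][C@@:6]12CO2>>O=[C:4]=[C:6]1CO1.[O:7]=[CH2:8]`, C8-C6 breaks and C4-O7 breaks. What leaves is `[CH2:8]=[O:7]`, and what remains is `O=[C:4]=[C:6]1CO1`, in which C4-C6 rises to a double bond while C6 stays inside its small ring. O7-C8 rises to a double bond as well. The four reacting atoms are the four ring atoms.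

Now the reasoning that came from the drawings alone. The forecaster reasoned that the acyl carbon-oxygen bond should stretch more readily than the carbon-carbon bond. It reasoned that the carbonyl oxygen could steady positive character at C4 while O7 would take up the negative charge. At the saddle point it therefore expected the carbon-oxygen gap to be the wider of the two. On the spiro atom, the forecaster argued that C6 would have to become a planar cumulene terminus while still held in a three-membered ring. It expected that to make the product costly and the step strongly uphill. From that it inferred that the saddle point should lie toward the product side, with both breaking bonds well extended. For the barrier, the forecaster assumed a reference value for a plain ring of this kind. It expected the awkward double bond at C6 and the absence of any group to steady charge separation to push the barrier somewhat above that reference.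

So how do the bonds look where the path starts, and where it crests? The optimised geometry has C8-C6 measuring 1.53 Å at the reactant end of the path and C4-O7 measuring 1.38 Å. At the top of the path we find lengths of 2.26 Å for C8-C6 and 2.06 Å for C4-O7 at the transition state. So the guess that the carbon-oxygen gap would be the wider of the two does not hold. Before we talk about how much bonding is left, a word on definitions: the charges are IAO charges and the bond orders are of Wiberg's kind, in the IAO basis, at B3LYP-D3(BJ)/def2-SVP. On that footing, the bond order of C8-C6 at the transition state, 0.26, and that of C4-O7, 0.23, are about the same. The two bonds that stay show a C4-C6 bond order of 1.33 at the transition state and an O7-C8 bond order of 1.59. As a gauge of progress, the two breaking bonds have made 77% of their change in bond order on average, and along the path the bonds change in one stage.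

What about the polarity that the forecaster leaned on? At the start the calculation gives a charge of 0.50 e on C4 at the reactant end of the path and a charge of -0.36 e on O7. At the crest it gives a charge of 0.43 e on C4 at the transition state and a charge of -0.42 e on O7.

Now we need heights, and for those a convention: energies are given in electronic energy at ωB97M-V/def2-TZVP//B3LYP-D3(BJ)/def2-SVP in the gas phase, unless something else is named, and a barrier is counted from the minimum at the reactant end of the path. For the whole step the calculation gives a reaction energy of 55.2 kcal/mol in electronic energy between the minima at the two ends of the path at ωB97M-V/def2-TZVP//B3LYP-D3(BJ)/def2-SVP in the gas phase. For the crest itself, the same saddle point gives a barrier in electronic energy above the minimum at the reactant end of the path in the gas phase of 62.0 kcal/mol at B3LYP-D3(BJ)/def2-SVP, 67.3 kcal/mol at M06-2X/def2-TZVP and 66.8 kcal/mol at ωB97M-V/def2-TZVP.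

We can now go down the list of guesses one at a time. On where the saddle point sits along the path: the blind forecast that the transition state would be late holds: the transition state is late. On the carbon-oxygen distance: the blind forecast of 2.15 Å for C4-O7 at the transition state came out 0.09 Å too long, which counts as a hit. On the carbon-carbon distance: the forecast of 2.05 Å for C8-C6 came out 0.21 Å too short. On the height of the crest: the blind forecast of 53.0 kcal/mol for the barrier in electronic energy above the minimum at the reactant end of the path at ωB97M-V/def2-TZVP//B3LYP-D3(BJ)/def2-SVP in the gas phase came out 13.8 kcal/mol too low.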